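`CC1(C)NC([C:5](=[CH:2]1)[C:3]([N:7]([CH2:6]c1ccccc1)[CH3:4])=[O:1])(C)C`

Start with the bond C3-N7, which joins the carbonyl carbon to the amide nitrogen in this molecule: `CC1(C)NC([C:5](=[CH:2]1)[C:3]([N:7]([CH2:6]c1ccccc1)[CH3:4])=[O:1])(C)C`. This is the bond that turns. No bond forms or breaks: this is a turn about the carbon-nitrogen bond of a tertiary amide. On one end sits N7, which carries two groups: the methyl carbon C4 and the benzyl group, attached through its methylene carbon C6. On the other end sits C3, which holds O1 and is bonded to C5. C5 belongs to a five-membered ring and is joined by a double bond to C2. The ring also holds a nitrogen bearing a hydrogen, and that nitrogen lies between two carbons, each carrying two methyl groups. The source of the energies and geometries is OrbMol v2, which is a neural network potential.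

What can you not tell from the drawing alone? You cannot tell which group on N7 faces O1 at each end of the motion, what happens to N7 and its bonds on the way up, whether the ring stays put, or what the climb costs. Take these questions in turn.

Which group faces O1? C6 and C4 trade places: C6 is on the side of O1 before the turn, C4 after the turn. The torsion angle O1-C3-N7-C4 runs from about 170° through 68° at the transition state to about 5°. The torsion O1-C3-N7-C6 passes from about 5° before the turn to -62° at the transition state and to about -165° after the turn. At the transition state C6 and C4 straddle the carbonyl plane and lean toward O1.

Now, what becomes of the turning bond? At the saddle point C3-N7 stands at 1.44 Å; it is 1.36 Å before the turn and 1.36 Å after the turn. And what does N7 do? The angle sum at N7 is 359° before the turn, about 340° in the transition state and 359° after the turn. Look next at the bonds around C3. C3-C5 goes from 1.49 Å through 1.47 Å in the transition state to 1.49 Å. C3-O1 runs from 1.22 Å through 1.21 Å in the transition state to 1.22 Å.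

Does the ring stay put while all this happens? The group joined through C3-C5 turns as well. The twist about C3-C5 (zero when flat) reads about 5° in the transition structure, against about 75° before the turn and about 50° after the turn.

The potential stands in for ωB97M-V with def2-TZVPD. With the shapes in hand, turn to the energies. The measure is gas-phase electronic energy, from the first minimum. What does the climb cost you? The molecule pays a 14.9 kcal/mol barrier. The path was traced from one starting conformer. And how do the two ends compare? The end lies at 0.1 kcal/mol against the start, which counts as level. Just one of the two ways over the top was computed.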